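`O=c1o[c:8](C(F)(F)F)[cH:7][cH:1][cH:2]1.CO[C:9]#[CH:3]`

In `O=c1o[c:8](C(F)(F)F)[cH:7][cH:1][cH:2]1` the ring carries a trifluoromethyl group on C8, the carbon bonded to the ring oxygen, while C2, the other reacting position, stands next to the carbonyl carbon and bears a hydrogen. C7 and C1 lie between these two carbons, each with its hydrogen. This ring is common to all four members. The alkyne is what differs: its terminal carbon C3 bears a hydrogen throughout, and its inner carbon C9 bears the group that varies, as in `CO[C:9]#[CH:3]`, `FC(F)(F)[C:9]#[CH:3]`, `C[C:9]#[CH:3]` and `CS[C:9]#[CH:3]`. The step, written out for the methoxy member, is `O=c1o[c:8](C(F)(F)F)[cH:7][cH:1][cH:2]1.CO[C:9]#[CH:3]>>CO[C:9]1=[CH:3][C@@H:2]2C(=O)O[C@@:8]1(C(F)(F)F)[CH:7]=[CH:1]2`.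

Two bonds form in every member, C2-C3 and C8-C9. The product is bicyclic, with C2 and C8 as bridgeheads and the carbonyl carbon and the ring oxygen as one bridge. Within the former ring, C7-C8 drops to a single bond, C2-C1 drops to a single bond, and C1-C7 rises to a double bond; C3-C9 is drawn triple in the alkyne and double in the product.

The varied group sits directly on C9, one of the two atoms of the new bond C8-C9, and the other atom of that bond, C8, carries the trifluoromethyl group of the ring. C3, the alkyne end of C2-C3, stands one bond away from the varied group. By the atom that joins the group to C9, the members fall into three kinds: oxygen in the methoxy member, sulfur in the methylthio member, carbon in the methyl and trifluoromethyl members. Those two differ in what that carbon bears, hydrogens in one and fluorines in the other. In the trifluoromethyl member, both atoms of C8-C9 carry a trifluoromethyl group.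

How high is the barrier for each group on C9? Unless something else is named, an energy here is an electronic energy at ωB97M-V/def2-TZVP on geometries from B3LYP-D3(BJ)/def2-SVP in the gas phase, and a barrier is counted from the separated molecules. Across the four alkynes, in rising order of the barrier in electronic energy above the separated molecules at ωB97M-V/def2-TZVP//B3LYP-D3(BJ)/def2-SVP in the gas phase: the methoxy member, 22.2 kcal/mol, and the methylthio member, 22.4 kcal/mol, and the trifluoromethyl member, 23.0 kcal/mol, about the same; the methyl member, 24.5 kcal/mol.

Which other quantity changes from member to member? Take the whole step first: what is its reaction energy? In rising order of the reaction energy in electronic energy between the separate, relaxed molecules of the two sides at ωB97M-V/def2-TZVP//B3LYP-D3(BJ)/def2-SVP in the gas phase: the methoxy member, -49.8 kcal/mol; the trifluoromethyl member, -43.3 kcal/mol; the methylthio member, -41.0 kcal/mol, and the methyl member, -40.1 kcal/mol, about the same.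

Now the transition state itself: how far have the new bonds come there? The bond orders are of Wiberg's kind, in the IAO basis and the charges are IAO charges, at B3LYP-D3(BJ)/def2-SVP. The transition state is early in all four members. In the bond orders, the two forming bonds have made 31% of their change in bond order on average at the transition state of the methoxy member, and the two forming bonds have made 32% of their change in bond order on average at the transition state of the trifluoromethyl member. For the other two alkynes, the two forming bonds have made 33% of their change in bond order on average at the transition state of the methylthio member, and the two forming bonds have made 34% of their change in bond order on average at the transition state of the methyl member.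

How evenly do the two forming bonds change? In rising order of the synchronicity at the transition state: the methylthio member, 0.87, and the trifluoromethyl member, 0.90, and the methyl member, 0.91, about the same; the methoxy member, 1.00. C2-C3 and C8-C9 are about equally far along at the transition state of the methoxy member.

Then the charges, starting from the two alkyne carbons. What does C3, the carbon with the hydrogen, carry? In rising order of the charge on C3 at the transition state: the methoxy member, -0.30 e; the methylthio member, -0.24 e; the methyl member, -0.21 e; the trifluoromethyl member, -0.14 e. And C9, the carbon with the varied group? In rising order of the charge on C9 at the transition state: the methylthio member, -0.21 e; the trifluoromethyl member, -0.12 e; the methyl member, -0.01 e; the methoxy member, 0.14 e. What of C8, the ring atom that meets C9? The calculation places 0.18 e on C8 at the transition state of the trifluoromethyl member and 0.17 e on C8 at the transition state of the methylthio member. The same atom holds 0.15 e on C8 at the transition state of the methyl member and 0.16 e on C8 at the transition state of the methoxy member.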